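What the forecaster could see was the drawn step, the bonds that change, the level and the medium; what it could not see was any number of the calculation. The step as drawn is `COC(=O)O[C:10]1=[C:9](C(=O)OC)[C:5](=[O:3])[C:1](=[O:4])[O:2]1>>COC(=O)O[C:10]([C:9](C(=O)OC)=[C:5]=[O:3])=[O:2].[C-:1]#[O+:4]`. The step drawn here, read from left to right, is a loss of carbon monoxide from a furan-2,3-dione to an alpha-oxoketene. The reactant has a five-membered ring made of O2, C1, C5, C9 and C10. C1 carries O4 as a carbonyl oxygen and is bonded to O2 and C5. C5 carries O3 as a second carbonyl oxygen, so C1 and C5 are two adjacent carbonyl carbons. C9 bears the methyl ester group, C10 bears the carbonate group, and the ring double bond joins C9 and C10. On the right-hand side C1 and O4 stand apart as carbon monoxide, which requires O2-C1 and C1-C5 to break. The open chain that remains has O2 as a carbonyl oxygen on C10 and a ketene unit made of C9, C5 and O3. O2-C10 rises to a double bond, C5-C9 rises to a double bond, C1-O4 rises to a triple bond and C9-C10 drops to a single bond.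

The forecaster reasoned that the bond between two adjacent carbonyl carbons should be intrinsically weak and should lose little on stretching. It expected C1-C5 to be the more advanced of the two breaking bonds. The forecaster thought that O2-C1 should keep partial ester-like conjugation and should lag. The forecaster judged that the ester group and the carbonate group should pull electron density. It reasoned that this pull should help the ketene fragment accept the shifted pi system and should lower the cost of the reorganization. The forecaster argued that the release of a small diatomic with a strong triple bond should keep the step from being strongly uphill. It expected the conjugated acyl ketene to be reasonably stabilized. It guessed a figure for the barrier on this reasoning. It also guessed a length for each breaking bond, with O2-C1 stretched less than C1-C5. The forecaster pictured a central transition state with the ring pi system only partly shifted.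

Energy comes next. What follows is enthalpy at ωB97X-D/def2-SVP on geometries from B3LYP-D3(BJ)/def2-SVP in the gas phase wherever nothing else is named, with each barrier counted from the reactant at its lowest located minimum. For the climb to the transition state the calculation gives a barrier of 25.0 kcal/mol in enthalpy above the reactant at its lowest located minimum at ωB97X-D/def2-SVP//B3LYP-D3(BJ)/def2-SVP in the gas phase. The blind forecast of 30.0 kcal/mol for the barrier in enthalpy above the reactant at its lowest located minimum at ωB97X-D/def2-SVP//B3LYP-D3(BJ)/def2-SVP in the gas phase lies 5.0 kcal/mol over the calculated value. The step as a whole carries a reaction energy in enthalpy between the separate, relaxed molecules of the two sides at ωB97X-D/def2-SVP//B3LYP-D3(BJ)/def2-SVP in the gas phase that comes to 10.9 kcal/mol.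

Geometry is the next question. The optimised structures have O2-C1 measuring 1.42 Å at the reactant end of the path and O2-C1 measuring 2.11 Å at the transition state. The forecast of 1.85 Å for O2-C1 is 0.26 Å shorter than the calculated value. The other breaking bond comes with C1-C5 measuring 1.56 Å at the reactant end of the path and C1-C5 measuring 2.01 Å at the transition state. The forecast of 2.05 Å for C1-C5 is 0.04 Å longer than the calculated value and counts as a hit.

What do bond orders and charges add? The bond orders are of Wiberg's kind, in the IAO basis and the charges are IAO charges, at B3LYP-D3(BJ)/def2-SVP. The two breaking bonds show an O2-C1 bond order of 0.21 at the transition state and a C1-C5 bond order of 0.41. In the chain that remains, the saddle point has an O2-C10 bond order of 1.64, a C5-C9 bond order of 1.35 and a C9-C10 bond order of 1.12. Outside the ring stand a C1-O4 bond order of 2.42 and a C5-O3 bond order of 1.98. The ring oxygen comes with a charge of -0.30 e on O2 at the reactant end of the path and a charge of -0.39 e on O2 at the transition state. The departing carbon has a charge of 0.47 e on C1 at the reactant end of the path and a charge of 0.31 e on C1 at the transition state. The carbon that joins the ketene unit has a charge of 0.30 e on C5 at the reactant end of the path and a charge of 0.43 e on C5 at the transition state.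

The course of the step remains. Along the path the bonds change in one stage, and along the path O2-C1 changes before C1-C5. Progress in bond order places the saddle point on that path. O2-C1 has made 77% of its change in bond order at the transition state, and C1-C5 has made 53% of its change in bond order. The blind forecast that C1-C5 would be the more advanced of the two does not hold. On average the two breaking bonds stand at 65% of their change in bond order, with a synchronicity of 0.81 at the transition state. The blind forecast that the transition state would be central does not hold: this is a late transition state. For steps of this kind the more reliable ωB97M-V/def2-TZVP puts the reaction energy about 8 kcal/mol lower than ωB97X-D/def2-SVP does, which would make it about +3 kcal/mol in enthalpy for this step. On the same geometries ωB97M-V/def2-TZVP puts this step's barrier 4.9 kcal/mol lower than ωB97X-D/def2-SVP does.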